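In `c1ccc([C:2]#[N+:6][S-:5])cc1.CO[CH:7]=[CH2:3]>>CO[C@H:7]1[C:2](c2ccccc2)=[N:6][S:5][CH2:3]1`, two bonds have to be made, C2-C7 and S5-C3, while C2-N6 drops to a double bond and C7-C3 drops to a single bond. The step drawn here, read from left to right, is a 1,3-dipolar cycloaddition of a nitrile sulfide to an alkene. One partner, `c1ccc([C:2]#[N+:6][S-:5])cc1`, is benzonitrile sulfide: an open chain of three heavy atoms, C2, N6 and S5, with a triple bond drawn between C2 and N6 and a single bond drawn between N6 and S5. N6 carries a formal positive charge and S5 a formal negative charge. C2 bears a phenyl ring. The other partner, `CO[CH:7]=[CH2:3]`, is methyl vinyl ether, and its double bond joins C7 and C3. C7 bears a methoxy group, attached through oxygen, and one hydrogen; C3 is a methylene end with two hydrogens. The methoxy group therefore sits directly on one of the two alkene carbons, and the phenyl ring directly on the carbon end of the three-atom chain.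

The new bonds pair the ends of the two partners in one particular way. C2, the carbon end of the chain, is joined to C7, the carbon with the methoxy group. S5, the sulfur end, is joined to C3, the methylene carbon. The product, `CO[C@@H:7]1[CH2:3][S:5][N:6]=[C:2]1c1ccccc1`, holds a five-membered ring of three carbons, one nitrogen and one sulfur. Going round that ring, C7 is singly bonded to C2, C2 is doubly bonded to N6, N6 is singly bonded to S5, S5 is singly bonded to C3, and C3 is singly bonded to C7. The phenyl ring stays on C2, and the methoxy group and the hydrogen stay on C7, which is a stereocentre as drawn. The product is drawn with no formal charge on N6 or S5. Every atom of the two partners reappears in the product, and nothing leaves. A path was followed from the saddle point of this step down to both ends, and the two new bonds, C2-C7 and S5-C3, were traced along it. Energies are electronic, at B3LYP-D3(BJ)/def2-SVP in the gas phase, counted from the complex of the two partners; how far a bond has come means the share made of its change in Wiberg bond order between the path's two ends. 16.8 kcal/mol is the barrier, -31.0 kcal/mol the reaction energy. The saddle point in numbers: C2-C7 2.19 Å (bond order 0.33) and S5-C3 2.65 Å (bond order 0.30). At the saddle point the two forming bonds have come 32% of their way on the mean; its class, 410 steps computed alike, has a median of 27%, with eight of ten from 22% to 32%: this step lies at the upper edge of that span, within a point of its end. Of these steps the half with a reaction energy of -33.6 kcal/mol or under has its saddle points at a median of 26%, the other half at 29%: in this class the bonds have come less far at the saddle points of the more downhill steps; this step is of the less downhill half. Its class beside two others computed alike, in the order of their median reaction energies; each gives that median and the median of how far the bonds have come at the saddle points: this step's class, 410 steps: -33.6 kcal/mol, 27%; a rearrangement of an isocyanide to a nitrile, 195 steps: -19.3 kcal/mol, 61%; a [1,5]-sigmatropic hydrogen shift, 508 steps: -3.4 kcal/mol, 49%. Eight of ten or more of the steps of this step's class keep within 5 points of its median; allow for as much on a next step of the class; less far the more downhill that next step is. For steps of this kind the more reliable ωB97M-V/def2-TZVP puts the reaction energy about 10 kcal/mol lower than B3LYP-D3(BJ)/def2-SVP does, which would make it about -41 kcal/mol for this step. At ωB97M-V/def2-TZVP the median reaction energy for this step's class would be about -44 kcal/mol in place of -33.6 kcal/mol.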